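What has to change in `O=S(=O)(c1ccccc1)[CH:9]=[N+:7]=[N-:8].FC(F)[C:4]#[CH:1]>>O=S(=O)(c1ccccc1)[C@H:9]1[N:7]=[N:8][C:4](C(F)F)=[CH:1]1`, and how high is the barrier on the way?

Start with the bonds. Two new bonds form, C9-C1 and N8-C4, and no bond is drawn as breaking outright. C9-N7 drops to a single bond, and C1-C4 drops to a double bond. N8-N7 is drawn as a double bond on both sides of the arrow.

Now take the partners one at a time. In the diazo compound, C9 carries one hydrogen and the phenylsulfonyl group, and it is joined to the chain of N7 and N8, with the positive formal charge on N7 and the negative one on N8. In the alkyne, C1 is the terminal carbon with its one hydrogen, and C4 carries the difluoromethyl group.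

Read the product to see which ends have met. C9 is bonded to C1, the terminal carbon, and N8 is bonded to C4, the carbon with the difluoromethyl group. Each end of the three-atom stretch C9, N7, N8 has taken one end of the alkyne.

Walk around the product and you pass C9, N7, N8, C4 and C1 and come back to C9: a five-membered ring. The formal charges are gone from the drawing. N7 and N8 stand joined by a double bond, C1 and C4 by another, and C9 is the one ring atom with four single bonds, to hydrogen, sulfur, N7 and C1. The phenylsulfonyl group stays on C9 and the difluoromethyl group stays on C4.

Between the two sides lies the saddle point, where the reacting atoms C9, N7, N8, C4 and C1 form a ring of five atoms. That leaves the question of its height.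

Each number in a solvent rests on single points at the gas-phase geometries, in electronic energy at B3LYP-D3(BJ)/def2-SVP, and is set against the gas phase; the barrier is counted from the complex of the two partners; up to 0.5 kcal/mol counts as about the same. The calculation arrives at a barrier of 16.6 kcal/mol in the gas phase for this addition. The step in question is the one that joins C9 to C1 and N8 to C4. With the conductor-like model, acetonitrile lowers the barrier by 1.0 kcal/mol; toluene lowers it by 0.6 kcal/mol. With SMD, acetonitrile lowers the barrier by 2.0 kcal/mol; toluene lowers it by 1.3 kcal/mol. For acetonitrile SMD leaves the barrier 1.0 kcal/mol below the conductor-like model's, the larger of the two gaps between the models. The hydrogen on C9 stays on that carbon in the product. The charges are IAO charges. The labelled atoms are the diazo carbon C9, the diazo nitrogens N7 and N8, and the alkyne carbons C1 and C4; at them C9-C1 and N8-C4 form, C9-N7 drops to a single bond, and C1-C4 drops to a double bond. The labelled atoms bear 0.18 e less charge, whatever its sign, at the transition state than at the reactant end of the path. Of every 100 steps computed alike whose labelled atoms bear over 0.10 e less charge, signs aside, at the transition state, acetonitrile in the conductor-like model lowers the barrier in 30, leaves it about the same in 35 and raises it in 35: this step is one of the 30 with the lower barrier; in SMD acetonitrile lowers this step's barrier.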